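`CO[c:1]1o[cH:2][cH:9][cH:8]1.CC(=O)/[CH:7]=[CH:6]/Cl`

Look at the ring of atoms in which the bonds change: C1, C8, C9 and C2 from one molecule, C7 and C6 from the other. At the saddle point these reacting atoms form a ring of six, and the approach is exo, with the enone s-cis. The first molecule is `CO[c:1]1[cH:8][cH:9][cH:2]o1`, a five-membered ring with one oxygen and a methoxy group on C1. The second is `CC(=O)/[CH:7]=[CH:6]/Cl`, where C7 carries the acetyl group and C6 carries the chlorine.

What has to happen? Read it off the product, `CO[C@@:1]12[CH:8]=[CH:9][C@@H:2](O1)[C@@H:7](C(C)=O)[C@@H:6]2Cl`. C1-C6 forms and C2-C7 forms, which makes two new bonds. C1-C8 drops to a single bond, C9-C2 drops to a single bond, and C6-C7 drops to a single bond. C8-C9 rises to a double bond. The ring oxygen ends up as a bridge between C1 and C2.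

Now you need energies, and that means you need a convention. Here it is: energies are given in electronic energy at B3LYP-D3(BJ)/def2-SVP in the gas phase, unless something else is named, and a barrier is counted from the separated molecules. The saddle point and the minima on both sides were optimised there; the remaining levels are single points on those structures.

How high is the barrier at the geometry's own level? The calculation finds a barrier of 14.6 kcal/mol in electronic energy above the separated molecules at B3LYP-D3(BJ)/def2-SVP in the gas phase. What does the step return? Its companion is a reaction energy of -11.8 kcal/mol in electronic energy between the separate, relaxed molecules of the two sides at B3LYP-D3(BJ)/def2-SVP in the gas phase.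

How does the number look elsewhere? Take the same functional name with the other basis set. You then read a barrier of 19.0 kcal/mol in electronic energy above the separated molecules at B3LYP-D3(BJ)/def2-TZVP//B3LYP-D3(BJ)/def2-SVP in the gas phase. As for the shift, going from B3LYP-D3(BJ)/def2-SVP to B3LYP-D3(BJ)/def2-TZVP//B3LYP-D3(BJ)/def2-SVP, in electronic energy in the gas phase, raises the barrier, counted from the separated molecules, by 4.5 kcal/mol. Beside it stands a reaction energy of -6.7 kcal/mol in electronic energy between the separate, relaxed molecules of the two sides at B3LYP-D3(BJ)/def2-TZVP//B3LYP-D3(BJ)/def2-SVP in the gas phase.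

Next come two levels that share another name. For one of them the result is a barrier of 15.4 kcal/mol in electronic energy above the separated molecules at M06-2X/6-311+G(d,p)//B3LYP-D3(BJ)/def2-SVP in the gas phase. Against the starting level, going from B3LYP-D3(BJ)/def2-SVP to M06-2X/6-311+G(d,p)//B3LYP-D3(BJ)/def2-SVP, in electronic energy in the gas phase, moves the barrier, counted from the separated molecules, by 0.8 kcal/mol, which counts as about the same. Its partner value is a reaction energy of -16.6 kcal/mol in electronic energy between the separate, relaxed molecules of the two sides at M06-2X/6-311+G(d,p)//B3LYP-D3(BJ)/def2-SVP in the gas phase.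

And the other of the pair? Computed on the same structures, it comes to a barrier of 19.1 kcal/mol in electronic energy above the separated molecules at M06-2X/def2-TZVP//B3LYP-D3(BJ)/def2-SVP in the gas phase. Here going from B3LYP-D3(BJ)/def2-SVP to M06-2X/def2-TZVP//B3LYP-D3(BJ)/def2-SVP, in electronic energy in the gas phase, raises the barrier, counted from the separated molecules, by 4.5 kcal/mol. With it goes a reaction energy of -12.2 kcal/mol in electronic energy between the separate, relaxed molecules of the two sides at M06-2X/def2-TZVP//B3LYP-D3(BJ)/def2-SVP in the gas phase.

One level is left. It yields a barrier of 18.2 kcal/mol in electronic energy above the separated molecules at ωB97M-V/def2-TZVP//B3LYP-D3(BJ)/def2-SVP in the gas phase. For the two sides of the step you get a reaction energy of -17.0 kcal/mol in electronic energy between the separate, relaxed molecules of the two sides at ωB97M-V/def2-TZVP//B3LYP-D3(BJ)/def2-SVP in the gas phase. And the shift? Going from B3LYP-D3(BJ)/def2-SVP to ωB97M-V/def2-TZVP//B3LYP-D3(BJ)/def2-SVP, in electronic energy in the gas phase, raises the barrier, counted from the separated molecules, by 3.6 kcal/mol.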